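What is the barrier of the step `Clc1ccc([C:6]#[N+:5][S-:2])cc1.c1coc([CH:8]=[CH2:3])n1>>Clc1ccc([C:6]2=[N:5][S:2][CH2:3][C@@H:8]2c2ncco2)cc1`, and how does its height depend on the zero and the level of theory chosen?

In the first molecule, C6 carries the para-chlorophenyl ring and is bonded to N5, which is bonded to the terminal S2; N5 bears a formal positive charge and S2 a formal negative charge. In the second molecule, C8 carries the oxazole ring, bonded through the ring carbon between oxygen and nitrogen, and C3 is the methylene end. As drawn, C6-C8 and S2-C3 form, C8-C3 drops to a single bond, and C6-N5 goes from a triple to a double bond. The product holds a five-membered ring.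

As drawn, from left to right, this step is a 1,3-dipolar cycloaddition of a nitrile sulfide to an alkene.

The forecaster reasoned that a nitrile sulfide was a high-energy and short-lived dipole. The para-chlorophenyl group should make this dipole a little less reactive. The oxazole ring on C8 should narrow the frontier orbital gap somewhat. The forecaster judged that the high energy of the dipole would count for the most. The forecaster expected a strongly exothermic step, since the weak bonding of the charge-separated dipole would give way to a neutral ring with a normal carbon-nitrogen double bond.

To reckon heights, a convention comes first: unless something else is named, an energy here is an electronic energy at ωB97M-V/def2-TZVP on geometries from B3LYP-D3(BJ)/def2-SVP in the gas phase, and a barrier is counted from the separated molecules. The climb to the saddle point is a barrier in electronic energy above the separated molecules at ωB97M-V/def2-TZVP//B3LYP-D3(BJ)/def2-SVP in the gas phase that comes to 6.3 kcal/mol. The blind forecast of 11.0 kcal/mol for the barrier in electronic energy above the separated molecules at ωB97M-V/def2-TZVP//B3LYP-D3(BJ)/def2-SVP in the gas phase was 4.7 kcal/mol too high.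

The first choice is the starting point. The count can also begin at the minimum on the reactant end of the path, where the calculation has a barrier in electronic energy above the complex of the two partners at ωB97M-V/def2-TZVP//B3LYP-D3(BJ)/def2-SVP in the gas phase that comes to 14.0 kcal/mol. Counted from the complex of the two partners the barrier in electronic energy at B3LYP-D3(BJ)/def2-SVP in the gas phase is 10.2 kcal/mol higher than counted from the separated molecules. One caution: in a basis of this size each partner borrows the other's basis functions once the two are close, which lowers the complex and the transition state by a few kcal/mol against the separated molecules (basis-set superposition).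

The second choice is the method applied to the same saddle point. The barrier in electronic energy above the separated molecules in the gas phase, always with the saddle point and the minima on both sides as optimised at B3LYP-D3(BJ)/def2-SVP, comes to 2.1 kcal/mol at B3LYP-D3(BJ)/def2-SVP, 2.4 kcal/mol at B3LYP-D3(BJ)/6-31G(d), 6.9 kcal/mol at M06-2X/6-311+G(d,p), 8.5 kcal/mol at M06-2X/def2-TZVP and 6.3 kcal/mol at ωB97M-V/def2-TZVP. One comparison keeps the functional and changes the basis set: going from B3LYP-D3(BJ)/def2-SVP to B3LYP-D3(BJ)/6-31G(d)//B3LYP-D3(BJ)/def2-SVP, in electronic energy in the gas phase, moves the barrier, counted from the separated molecules, by 0.3 kcal/mol, which counts as about the same. Another changes the functional: going from B3LYP-D3(BJ)/def2-SVP to M06-2X/6-311+G(d,p)//B3LYP-D3(BJ)/def2-SVP, in electronic energy in the gas phase, raises the barrier, counted from the separated molecules, by 4.7 kcal/mol. A third changes it as well: going from B3LYP-D3(BJ)/def2-SVP to M06-2X/def2-TZVP//B3LYP-D3(BJ)/def2-SVP, in electronic energy in the gas phase, raises the barrier, counted from the separated molecules, by 6.4 kcal/mol.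

Now to where the step leads. The path ends with a -42.1 kcal/mol reaction energy in electronic energy between the minima at the two ends of the path at ωB97M-V/def2-TZVP//B3LYP-D3(BJ)/def2-SVP in the gas phase. The optimisation itself yields a -30.6 kcal/mol reaction energy in electronic energy between the minima at the two ends of the path at B3LYP-D3(BJ)/def2-SVP in the gas phase. The step also has a -49.9 kcal/mol reaction energy in electronic energy between the separate, relaxed molecules of the two sides at ωB97M-V/def2-TZVP//B3LYP-D3(BJ)/def2-SVP in the gas phase. The blind forecast of -47.0 kcal/mol for the reaction energy in electronic energy between the separate, relaxed molecules of the two sides at ωB97M-V/def2-TZVP//B3LYP-D3(BJ)/def2-SVP in the gas phase was 2.9 kcal/mol too high.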